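`Br[C:5]([CH:4]=[CH2:8])=[CH2:3].CC(C)(C)[C:1](c1ccccc1)=[S:2]`

How far does the barrier of this step differ from one level of theory to the next?

Begin with the ring of atoms in which the bonds change: at the saddle point it has six members, C1, S2, C8, C4, C5 and C3, and the shape of the transition state is exo. Here is the step as drawn: `Br[C:5]([CH:4]=[CH2:8])=[CH2:3].CC(C)(C)[C:1](c1ccccc1)=[S:2]>>CC(C)(C)[C@:1]1(c2ccccc2)[CH2:3][C:5](Br)=[CH:4][CH2:8][S:2]1`.

As drawn, from left to right, this step is a hetero-Diels-Alder reaction of a diene with a thiocarbonyl compound.

Now read the structures. In the thiocarbonyl compound, C1 carries a phenyl group and a tert-butyl group and is double-bonded to S2. The diene has bromine on C5, and its two ends are C3 and C8. C3-C1 forms and C8-S2 forms. C1-S2 drops to a single bond, C3-C5 and C4-C8 each drop to a single bond, and C5-C4 rises to a double bond.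

The saddle point and the minima on both sides were optimised at B3LYP-D3(BJ)/def2-SVP, and every other level here is a single point on those geometries. How high is the barrier at the level of the geometry? What energy separates the two sides? And what does each further level give for the same structures?

For the start, the level is B3LYP-D3(BJ)/def2-SVP in the gas phase, the energies are given in electronic energy and a barrier is counted from the separated molecules, unless something else is named. The calculation arrives at a 7.3 kcal/mol barrier at B3LYP-D3(BJ)/def2-SVP in the gas phase, in electronic energy, above the separated molecules. For the two sides it has a reaction energy of -38.4 kcal/mol at B3LYP-D3(BJ)/def2-SVP in the gas phase, in electronic energy, between the separate, relaxed molecules of the two sides.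

Take the functional next, with the basis set kept. This level yields a 20.2 kcal/mol barrier at B3LYP/def2-SVP//B3LYP-D3(BJ)/def2-SVP in the gas phase, in electronic energy, above the separated molecules. Beside it stands a reaction energy of -24.0 kcal/mol at B3LYP/def2-SVP//B3LYP-D3(BJ)/def2-SVP in the gas phase, in electronic energy, between the separate, relaxed molecules of the two sides. With B3LYP-D3(BJ)/def2-SVP as the reference, B3LYP/def2-SVP//B3LYP-D3(BJ)/def2-SVP gives a barrier, counted from the separated molecules, that is 12.9 kcal/mol higher, in electronic energy in the gas phase.

Now keep the functional of the reference and turn to the basis sets, one after another. The first of them yields a 7.9 kcal/mol barrier at B3LYP-D3(BJ)/6-31G(d)//B3LYP-D3(BJ)/def2-SVP in the gas phase, in electronic energy, above the separated molecules. Its figure for the two sides is a reaction energy of -37.4 kcal/mol at B3LYP-D3(BJ)/6-31G(d)//B3LYP-D3(BJ)/def2-SVP in the gas phase, in electronic energy, between the separate, relaxed molecules of the two sides. With B3LYP-D3(BJ)/def2-SVP as the reference, B3LYP-D3(BJ)/6-31G(d)//B3LYP-D3(BJ)/def2-SVP moves the barrier, counted from the separated molecules, by no more than 0.6 kcal/mol, in electronic energy in the gas phase: the two values count as about the same.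

The second basis set yields a 10.4 kcal/mol barrier at B3LYP-D3(BJ)/def2-TZVP//B3LYP-D3(BJ)/def2-SVP in the gas phase, in electronic energy, above the separated molecules. Its figure for the two sides is a reaction energy of -32.2 kcal/mol at B3LYP-D3(BJ)/def2-TZVP//B3LYP-D3(BJ)/def2-SVP in the gas phase, in electronic energy, between the separate, relaxed molecules of the two sides. With B3LYP-D3(BJ)/def2-SVP as the reference, B3LYP-D3(BJ)/def2-TZVP//B3LYP-D3(BJ)/def2-SVP gives a barrier, counted from the separated molecules, that is 3.1 kcal/mol higher, in electronic energy in the gas phase.

One level remains, and it differs from the reference in both functional and basis set. Its calculation arrives at a 14.7 kcal/mol barrier at ωB97X-D/def2-TZVP//B3LYP-D3(BJ)/def2-SVP in the gas phase, in electronic energy, above the separated molecules. For the two sides it has a reaction energy of -39.1 kcal/mol at ωB97X-D/def2-TZVP//B3LYP-D3(BJ)/def2-SVP in the gas phase, in electronic energy, between the separate, relaxed molecules of the two sides. With B3LYP-D3(BJ)/def2-SVP as the reference, ωB97X-D/def2-TZVP//B3LYP-D3(BJ)/def2-SVP gives a barrier, counted from the separated molecules, that is 7.4 kcal/mol higher, in electronic energy in the gas phase.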